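`O=[c:7]1[o:4][n:6][c:1](-[c:5]2ccc(-c3ccccc3Cl)nc2)[o:2]1`

A: The reactant has a ring of five atoms. C7 sits between O2 and O4 and carries a doubly bonded oxygen outside the ring. O4 is bound to N6, and N6 is bound to C1. C1 closes the ring through O2 and also carries a pyridine ring, attached at C5, which bears a chlorophenyl group.

B: And the reaction as drawn?

A: Here it is: `O=[c:7]1[o:4][n:6][c:1](-[c:5]2ccc(-c3ccccc3Cl)nc2)[o:2]1>>O=[C:7]=[O:4].Clc1ccccc1-c1cc[c:5]([N:6]=[C:1]=[O:2])cn1`. The step drawn here, read from left to right, is a loss of carbon dioxide from a dioxazolone to an isocyanate (the Lossen type).

B: Which bonds change?

A: C5-N6 forms, while C5-C1, N6-O4 and C7-O2 break. The aryl carbon C5 moves from C1 to N6, and C7 leaves with O4.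

B: What would one expect from the structures alone?

A: The forecaster reasoned that the weak N6-O4 would stretch first. It argued that C5 would have reason to migrate only once N6 became electron-deficient. The path would then run in two stages: ring cleavage, then migration. The forecaster judged that the barrier would depend on breaking N6-O4 with little help from the migration. It inferred the height of that barrier from the strong heating such rings should need. The forecaster concluded that the transition state would lie early because the products should be far more stable.

B: Then let us go along the path.

A: First the terms of the calculation: the level is B3LYP-D3(BJ)/def2-SVP in the gas phase and the energies are given in electronic energy, unless something else is named; a barrier is counted from the minimum at the reactant end of the path. Charges are IAO charges and bond orders are Wiberg bond orders in the IAO basis.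

B: Where does the transition state lie?

A: The transition state lies at 36% of the stretch of the path in which the bonds change. On its position, the blind forecast that the transition state would be early does not hold: judged by how far the bond changes have come at the transition state, 45% on average (under 40% early, over 60% late), the transition state is central; the per cent of the stretch says where it lies on the way, which is another measure.

B: How high is the barrier?

A: The climb comes out as a 45.0 kcal/mol barrier in electronic energy above the minimum at the reactant end of the path at ωB97M-V/def2-TZVP//B3LYP-D3(BJ)/def2-SVP in the gas phase. The path itself has a 42.2 kcal/mol barrier in electronic energy above the minimum at the reactant end of the path at B3LYP-D3(BJ)/def2-SVP in the gas phase. The blind forecast of 32.0 kcal/mol for the barrier in electronic energy above the minimum at the reactant end of the path at B3LYP-D3(BJ)/def2-SVP in the gas phase lies 10.2 kcal/mol under the calculated value.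

B: Do the bonds change together or one after the other?

A: Along the path C7-O2 changes before C5-N6, and along the path C5-C1 lags behind N6-O4. N6-O4 is half changed at 29% of the stretch of the path in which the bonds change, and C5-N6 is half changed at 60% of that stretch. The blind forecast that N6-O4 would change before C5-N6 along the path holds: along the path N6-O4 changes before C5-N6. As for the shape of the path, the forecast that the path would run in two stages does not hold: the path runs in one stage.

B: What do C7-O2 and N6-O4 look like at the transition state?

A: 36% into the stretch of the path in which the bonds change, the electronic energy at B3LYP-D3(BJ)/def2-SVP in the gas phase stands at 42.2 kcal/mol above the minimum at the reactant end of the path; C5-N6 is 2.15 Å long (bond order 0.17), C5-C1 is 1.52 Å long (0.85), N6-O4 is 1.93 Å long (0.35), C7-O2 is 2.12 Å long (0.20).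

B: And C5-N6 and C5-C1 beyond it?

A: 76% into that stretch the energy stands at 4.7 kcal/mol; C5-N6 is 1.57 Å long (bond order 0.78), C5-C1 is 1.78 Å long (0.29), N6-O4 is 2.54 Å long (0.00), C7-O2 is 2.49 Å long (0.02). At 76% of that stretch the path is not yet at its end: the energy there lies 50.4 kcal/mol above the minimum at the product end of the path. The calculation gives a reaction energy in electronic energy between the minima at the two ends of the path at B3LYP-D3(BJ)/def2-SVP in the gas phase that comes to -45.7 kcal/mol.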